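All that lay before the forecast were the structures, the bonds that change, the level, the medium and the question asked; no number of the calculation was in view. The reaction as drawn is `O=[S@@:6](c1ccccc1)[O:8][CH2:1][CH:3]=[CH2:2]>>O=[S@:6](c1ccccc1)([CH2:2][CH:3]=[CH2:1])=[O:8]`. As drawn, from left to right, this step is a [2,3] rearrangement of an allyl sulfinate to an allyl sulfone.

In the reactant, sulfur S6 carries a phenyl ring, a terminal oxygen and O8, and O8 holds the allyl chain through C1. The chain runs from C1 through C3 to the terminal alkene carbon C2. In the drawn product C2 is bonded to S6, C1 is the new alkene terminus and O8 is a second doubly bound oxygen on sulfur. So C2-S6 forms and C1-O8 breaks in the same step. Along the chain, C3-C1 rises to a double bond and C2-C3 drops to a single bond, and O8-S6 rises to a double bond. The reacting atoms S6, O8, C1, C3 and C2 form a ring of five atoms at the transition state.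

The forecaster reasoned that turning the sulfinate into the sulfone should be strongly downhill because the sulfone would have two strong sulfur-oxygen double bonds. The forecaster argued that this driving force should pull the transition state toward the reactant side. The forecaster pictured an early transition state, with C1-O8 stretched and C2-S6 still long. The sulfur lone pair that attacks C2 was thought to be partly delocalised onto the terminal oxygen and the phenyl ring. The pyramidal sulfur would also have to reorganise toward the tetrahedral geometry of the sulfone. The forecaster thought the phenyl group would raise the barrier slightly through conjugative stabilisation of that lone pair. The forecaster inferred a figure for the barrier and a distance for each of the two bonds from this reasoning.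

The geometry comes up for inspection next. The carbon-oxygen bond that must break enters with a C1-O8 distance of 1.43 Å at the reactant end of the path. The optimised saddle structure then has a C1-O8 distance of 2.04 Å at the transition state; the forecast of 2.05 Å for C1-O8 is 0.01 Å longer than the calculated value and counts as a hit. The new bond to sulfur settles at a C2-S6 distance of 1.84 Å at the product end of the path. The optimised saddle structure has a C2-S6 distance of 2.52 Å at the transition state; the forecast of 2.55 Å for C2-S6 is 0.03 Å longer than the calculated value and counts as a hit.

For the electronic picture of that structure, charges are IAO charges and bond orders are Wiberg bond orders in the IAO basis, at B3LYP-D3(BJ)/def2-SVP. The two reacting bonds stand at a bond order of 0.38 for C1-O8 at the transition state and a bond order of 0.23 for C2-S6. The remaining bonds of the ring stand at a bond order of 1.42 for C3-C1, a bond order of 1.51 for C2-C3 and a bond order of 1.00 for O8-S6. In terms of progress, C1-O8 has covered 60% of the way to its product bond order, and C2-S6 has covered 31% of the way to its product bond order. Over both bonds, the two forming and breaking bonds have made 46% of their change in bond order on average, and the calculation gives a synchronicity of 0.68 at the transition state. On the position of the saddle point, the blind forecast that the transition state would be early does not hold: the saddle point is central. As for the course of the step, the path runs in one stage, and along the path C2-S6 lags behind C1-O8.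

The sulfur atom appears as S6 with a charge of 1.23 e at the reactant end of the path, beside S6 with a charge of 1.45 e at the transition state. The oxygen that leaves carbon appears as O8 with a charge of -0.57 e at the reactant end of the path, beside O8 with a charge of -0.74 e at the transition state.

The energies remain: the level is B3LYP-D3(BJ)/def2-TZVP//B3LYP-D3(BJ)/def2-SVP in the gas phase and the energies are given in electronic energy, unless something else is named; a barrier is counted from the minimum at the reactant end of the path. For the whole step the calculation gives a reaction energy in electronic energy between the minima at the two ends of the path at B3LYP-D3(BJ)/def2-TZVP//B3LYP-D3(BJ)/def2-SVP in the gas phase that comes to -12.3 kcal/mol. Two continuum settings come next. Going from the gas phase to a conductor-like polarizable continuum model of toluene at B3LYP-D3(BJ)/def2-SVP, in electronic energy, lowers the barrier, counted from the reactant at its lowest located minimum, by 1.1 kcal/mol. Going from the gas phase to a conductor-like polarizable continuum model of acetonitrile at B3LYP-D3(BJ)/def2-SVP, in electronic energy, lowers the barrier, counted from the reactant at its lowest located minimum, by 2.2 kcal/mol. Across the methods, on the geometries optimised at B3LYP-D3(BJ)/def2-SVP, the saddle point's and those of the minima on both sides, the barrier in electronic energy above the minimum at the reactant end of the path in the gas phase comes to 33.5 kcal/mol at B3LYP-D3(BJ)/def2-SVP, 31.8 kcal/mol at B3LYP-D3(BJ)/6-31G(d), 40.0 kcal/mol at M06-2X/6-31G(d), 34.0 kcal/mol at ωB97X-D/def2-TZVP and 27.7 kcal/mol at B3LYP-D3(BJ)/def2-TZVP. The blind forecast of 27.0 kcal/mol for the barrier in electronic energy above the minimum at the reactant end of the path at B3LYP-D3(BJ)/def2-TZVP//B3LYP-D3(BJ)/def2-SVP in the gas phase lies 0.7 kcal/mol under the calculated value and counts as a hit.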